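The reactant `C[CH2:2][O:1][CH2:5][N:9](N)NN` is an ethyl ether whose oxygen O1 carries, on its other side, the methylene carbon C5. That carbon is bonded in turn to N9, a nitrogen with two further nitrogen substituents: an amino group and a hydrazino group. C2 is the methylene carbon of the ethyl group and bears a methyl group. With labels the step is written `C[CH2:2][O:1][CH2:5][N:9](N)NN>>[O:1]=[CH2:5].C[CH2:2][N:9](N)NN`. Read off the drawn structures, C2-N9 forms, C2-O1 breaks, C5-N9 breaks, and C5-O1 rises to a double bond. The ethyl group thus passes from oxygen to nitrogen, and the bridging methylene leaves with O1 as `[CH2:5]=[O:1]`, beside `C[CH2:2][N:9](N)NN`. The reacting atoms C2, O1, C5 and N9 form a ring of four atoms at the transition state.

From the structures alone, the forecaster reasoned that an alkyl group should migrate with difficulty through so tight a ring, and that the barrier should therefore lie above that of a proton shift. The forecaster thought that the lone pairs on O1 could support positive charge growing at C5. It reasoned that N9 would depart from C5 and would then attack C2. The forecaster therefore expected C5-N9 to change before C2-O1. Since the two events would be so unequal in timing, the forecaster pictured a path in two stages through a single transition state. The forecaster judged that the transition state should be central, because the ethyl transfer was expected to be the costly part.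

Two conventions are needed to follow the path. On the energies, what follows is electronic energy at B3LYP-D3(BJ)/def2-SVP in the gas phase wherever nothing else is named, with each barrier counted from the minimum at the reactant end of the path. On the electronic descriptors, the charges are IAO charges and the bond orders are of Wiberg's kind, in the IAO basis.

At the reactant end the thing to look at is where the ethyl carbon stands between its two partners: 1% into the stretch of the path in which the bonds change, the electronic energy at B3LYP-D3(BJ)/def2-SVP in the gas phase stands at 36.2 kcal/mol above the minimum at the reactant end of the path; C2-N9 is 2.38 Å long (bond order 0.05), C2-O1 is 1.76 Å long (0.81), C5-N9 is 1.43 Å long (1.00).

The next question is where the top of the path lies. In the calculation, the transition state comes at 26% of the stretch of the path in which the bonds change. There at the transition state, C2-O1 is further along than C5-N9, and at the transition state, C5-N9 is less advanced than C2-N9. On the position of the saddle point, the blind forecast that the transition state would be central does not hold: judged by how far the bond changes have come, the transition state is early.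

How high is that top? The path has a barrier in electronic energy above the minimum at the reactant end of the path at B3LYP-D3(BJ)/def2-SVP in the gas phase that comes to 64.9 kcal/mol. A single-point evaluation on the same geometries yields a barrier in electronic energy above the minimum at the reactant end of the path at ωB97M-V/def2-TZVP//B3LYP-D3(BJ)/def2-SVP in the gas phase that comes to 69.1 kcal/mol. Regarding the height, the blind forecast of 48.0 kcal/mol for the barrier in electronic energy above the minimum at the reactant end of the path at B3LYP-D3(BJ)/def2-SVP in the gas phase lies 16.9 kcal/mol under the calculated value.

What remains is the sequence of the bond changes, which can be read from the point at which each bond is midway. For the bond to oxygen, C2-O1 is half changed at 21% of the stretch of the path in which the bonds change. For the new bond to nitrogen, C2-N9 is half changed at 31% of that stretch. For the bond that releases the methylene carbon, C5-N9 is half changed at 70% of that stretch. Along the path C5-N9 lags behind C2-N9. The blind forecast that C5-N9 would change before C2-O1 along the path does not hold: along the path C2-O1 changes before C5-N9. As to the form of the path as a whole, the forecast that the path would run in two stages does not hold: along the path the bonds change in one stage.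

At the product end the bond to watch is the one between the methylene carbon and the nitrogen: 99% into the stretch of the path in which the bonds change, the electronic energy at B3LYP-D3(BJ)/def2-SVP in the gas phase stands at 8.1 kcal/mol above the minimum at the reactant end of the path; C2-N9 is 1.47 Å long (bond order 0.97), C2-O1 is 2.99 Å long (0.00), C5-N9 is 2.16 Å long (0.23).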